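Question: how does the ring of `Nc1c[nH]c(O)c1` open to `[NH-]C(O)=CC1=C[NH2+]1`, where does the transition state lie, and in which sequence do the bonds change?

Start with the structure as drawn, `O[c:6]1[cH:4]c([NH2:7])[cH:9][nH:2]1`. It is a five-membered ring with one ring nitrogen, N2, which carries a hydrogen and is bonded to C6 on one side and to C9 on the other. C6 bears a hydroxyl group and is bonded to C4. The ring carbon between C4 and C9 carries the amino group, whose nitrogen is N7. In the product `O[C:6](=[CH:4]C1=[CH:9][NH2+:7]1)[NH-:2]` the bond N7-C9 forms, which closes a three-membered ring of N7, C9 and the carbon that held the amino group. The bond C9-N2 breaks, and the five-membered ring is opened. As drawn, N7 then carries a positive formal charge and N2 a negative one, and N2 ends a chain that runs through C6 and C4.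

From these structures the forecaster expected a costly step. It reasoned that a stable flat ring would be given up for a very small unsaturated ring. It reasoned further that opposite charges would be set apart with no medium to support them. The forecaster judged that the hydroxyl and amino groups could help only slightly. The saddle point should therefore look like the product. On the sequence, the forecaster pictured N7 leaning over and building its contact to C9 as the driving motion, and it thought that the old ring bond would let go only afterwards. The two motions were expected to be so separated that a distinct second phase would complete the rupture.

Two conventions are needed for the walk along the path: bond orders are Wiberg bond orders in the IAO basis and charges are IAO charges, and the level is B3LYP-D3(BJ)/def2-SVP in the gas phase and the energies are given in electronic energy, unless something else is named; a barrier is counted from the minimum at the reactant end of the path.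

Look at the two bonds at C9 in the middle of the stretch: 48% into the stretch of the path in which the bonds change, the energy at B3LYP-D3(BJ)/def2-SVP stands at 82.3 kcal/mol; N7-C9 is 2.10 Å long (bond order 0.25), C9-N2 is 2.34 Å long (0.37). What matters next is where the energy reaches its top. This level gives an 87.1 kcal/mol barrier in electronic energy above the minimum at the reactant end of the path at B3LYP-D3(BJ)/def2-SVP in the gas phase, and beside it stands an 85.0 kcal/mol barrier in electronic energy above the minimum at the reactant end of the path at ωB97M-V/def2-TZVP//B3LYP-D3(BJ)/def2-SVP in the gas phase. On the height, the blind forecast of 70.0 kcal/mol for the barrier in electronic energy above the minimum at the reactant end of the path at B3LYP-D3(BJ)/def2-SVP in the gas phase came out 17.1 kcal/mol too low. On the place of the top, the transition state lies at 72% of the stretch of the path in which the bonds change, and the blind forecast that the transition state would be late holds: the saddle point is late.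

Now look at the same two bonds at the product end of the stretch: 98% into the stretch of the path in which the bonds change, the energy at B3LYP-D3(BJ)/def2-SVP stands at 84.4 kcal/mol; N7-C9 is 1.63 Å long (bond order 0.75), C9-N2 is 2.91 Å long (0.06). On the sequence, the blind forecast that N7-C9 would change before C9-N2 along the path does not hold: along the path N7-C9 lags behind C9-N2. On the form of the path, the forecast that the path would run in two stages does not hold: the path has a single stage.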